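Which groups sit at the reacting atoms in `C[CH:1]=[CH2:4].C[CH:9](O)[NH2:6]>>[H]/[N:6]=[C:9](/C)O.C[CH2:1][CH3:4]`? On the left stand propene, with a methyl group on C1, and an amino alcohol, whose C9 carries a methyl group, a hydroxyl group and the amino nitrogen N6.

A class here gathers steps in which the same bonds change; in this step two carbon-hydrogen bonds form, a carbon-hydrogen bond breaks, a hydrogen-nitrogen bond breaks, a carbon-nitrogen single bond becomes a double bond and a carbon-carbon double bond becomes a single bond; its fellow members are steps that start from two molecules, from a public data set, recomputed here.

The class takes in which changing bonds share an atom and leaves out all else in a structure; in size the members go up to 10 non-hydrogen atoms.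

Which atoms in the amino alcohol give up hydrogen? C9 holds a single hydrogen, H9, and N6 holds two, of which H6 is the reacting one. H9-C9 breaks and H6-N6 breaks.

Which atoms take these hydrogens up? They are the two carbons of the double bond in propene. C1 bears one hydrogen beside its methyl group, and C4 is a methylene end with two. C1-H9 forms at the substituted carbon, C4-H6 forms at the methylene end, and C1-C4 drops to a single bond.

How are the six atoms linked at the saddle point? There the reacting atoms form a ring of six atoms, running C1, H9, C9, N6, H6, C4 and back to C1.

What comes out? One product is propane, in which C1 is now a methylene group and C4 a methyl group. The other is ethanimidic acid: C9-N6 rises to a double bond, C9 now bears the methyl group, the hydroxyl group and N6, and N6 bears a single hydrogen.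

The geometries come from B3LYP-D3(BJ)/def2-SVP; the barriers, electronic energies in the gas phase, count from the separated molecules.

From M06-2X/def2-TZVP to ωB97M-V/def2-TZVP this step's barrier goes from 44.4 kcal/mol to 44.9 kcal/mol: by +0.5 kcal/mol.

For that change the class's median is +0.6 kcal/mol over 62 steps computed alike; eight of ten lie between -0.1 kcal/mol and +1.1 kcal/mol; this step lies inside that span.

A median move of +0.6 kcal/mol is less than the scatter around it: the allowance counts for more than the median; the barrier at ωB97M-V/def2-TZVP of a next step computed alike is estimated by its barrier at M06-2X/def2-TZVP with the class's median added, give or take 0.7 kcal/mol: of the steps counted, eight of ten or more bear that out.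

Left as it stands, this step's 44.4 kcal/mol at M06-2X/def2-TZVP lies 0.5 kcal/mol from its barrier at ωB97M-V/def2-TZVP; with the median added the sum reads 45.0 kcal/mol and misses by 0.1 kcal/mol: within the allowance.

This step is itself among the 62 steps counted.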